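Bonds to make and break in `C/[N:8]=[C:1](\C)[O:9][c:3]1ccc(-c2ncco2)cc1>>C[N:8]([C:1](C)=[O:9])[c:3]1ccc(-c2ncco2)cc1`: C3-N8 forms, C3-O9 breaks. So the aryl group leaves O9 and lands on N8, and its ring carbon C3 is the one ring atom that changes partners.

Two further bonds change at C1. On the left C1 holds N8 by a double bond and O9 by a single bond; on the right it is the other way round. O9-C1 rises to a double bond and C1-N8 drops to a single bond. C1 keeps both O9 and N8 on both sides of the arrow, so the three-atom unit O9, C1, N8 stays intact and its bonds simply swap order.

Counting partners helps. N8 starts with a methyl group and C1, and ends with the methyl group, C1 and C3: three single bonds, an amide nitrogen. O9 starts with two single bonds, to C1 and C3, and ends as a carbonyl oxygen on C1 alone. As drawn on the left, N8 and C3 are three bonds apart, linked through C1 and O9. The methyl group on C1 stays where it is, and so does the one on N8. No atom carries a formal charge on either side, and the atoms on the two sides are the same: an isomerisation of one molecule, with no partner.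

The far end stays as drawn. The carbon para to C3 carries an oxazole ring, five-membered, with one oxygen and one nitrogen, joined through the ring carbon between those two. None of its bonds changes. Everything that happens, then, happens at C1, N8, O9 and C3.

No structure was relaxed in a solvent: each number there rests on single points at the gas-phase geometries and is set against the gas phase; energies are electronic, at B3LYP-D3(BJ)/def2-SVP, the barrier counted from the minimum at the reactant end of the path; 0.5 kcal/mol or less counts as about the same.

The calculation finds a barrier of 38.7 kcal/mol in the gas phase for the aryl shift from O9 to N8.

The conductor-like model lowers the barrier by 4.0 kcal/mol in acetonitrile and lowers it by 2.1 kcal/mol in toluene.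

SMD lowers the barrier by 4.6 kcal/mol in acetonitrile and lowers it by 2.5 kcal/mol in toluene.

Between the conductor-like model and SMD the barrier differs most for acetonitrile: by 0.6 kcal/mol, SMD's being the lower.

The charges are IAO charges.

The labelled atoms are C1, the carbon with the methyl group, N8, the nitrogen with the other methyl group, O9, the oxygen, and C3, the aryl ring carbon; at them C3-N8 forms, C3-O9 breaks, O9-C1 rises to a double bond and C1-N8 drops to a single bond.

The labelled atoms bear about as much charge, whatever its sign, at the transition state as at the reactant end of the path.

In every 100 steps computed alike whose labelled atoms bear about as much charge, signs aside, at the transition state, acetonitrile in the conductor-like model lowers the barrier in 46, raises it in 18 and leaves it about the same in 36: this step belongs to the 46 with the lower barrier; in SMD acetonitrile lowers this step's barrier.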